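Start with what the two paths share. Both begin from the same pair of molecules, the diene `C=CC(=C)CC` and the alkene `N#C/C=C/C#N`, and both end in `CCC1=CC[C@@H](C#N)[C@H](C#N)C1`. With labels on the reacting atoms, the starting structures are `CC[C:1]([CH:2]=[CH2:7])=[CH2:5]` and `N#C/[CH:3]=[CH:6]/C#N`, and the whole reaction is `CC[C:1]([CH:2]=[CH2:7])=[CH2:5].N#C/[CH:3]=[CH:6]/C#N>>CC[C:1]1=[CH:2][CH2:7][C@@H:3](C#N)[C@H:6](C#N)[CH2:5]1`.

Reading the atoms off the drawing: in the diene, C1 carries the ethyl group, the methylene end C5 and C2. C2 carries one hydrogen and is joined to the other methylene end, C7. The two ends of the diene are therefore different atoms. In the alkene, C3 and C6 each carry one cyano group.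

Two bonds form, C7-C3 and C5-C6. C3-C6 drops to a single bond. C7-C2 drops to a single bond. C1-C5 drops to a single bond. C2-C1 rises to a double bond. C7 ends up joined to C3 and C5 to C6, so a six-membered ring closes through C1, C2, C7, C3, C6 and C5. The ethyl group and the two cyano groups stay as they are, with the ethyl group on C1 and the cyano groups on C3 and C6.

Now the fork. Each path is written as one reaction step, and at each transition state the reacting atoms form a ring of six atoms. The bond changes are identical on the two paths, and the product side is one and the same structure. The paths therefore go by name alone: path 2 and path 1.

That leaves these questions open. Where along the way does each saddle point lie? On path 1, which of the two new bonds has come further? How high does each transition state stand? Can one path be named over the other? What tells the two transition states apart, if anything does?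

Conventions for these notes: the level is ωB97M-V/def2-TZVP//B3LYP-D3(BJ)/def2-SVP in the gas phase and the energies are given in electronic energy, unless something else is named; a barrier is counted from the separated molecules. For bonds and atoms, the bond orders are of Wiberg's kind, in the IAO basis and the charges are IAO charges, at B3LYP-D3(BJ)/def2-SVP.

On position along the way, the transition state is early in both paths. Looking at path 1 and its two new bonds, C5-C6 and C7-C3 are about equally far along at the transition state of path 1.

Next come the heights, both counted from the separated pair. Setting the two paths side by side, the barrier in electronic energy above the separated molecules at ωB97M-V/def2-TZVP//B3LYP-D3(BJ)/def2-SVP in the gas phase on path 1, 14.9 kcal/mol, and that on path 2, 14.9 kcal/mol, are about the same. For the gap between them, the barrier in electronic energy above the separated molecules at ωB97M-V/def2-TZVP//B3LYP-D3(BJ)/def2-SVP in the gas phase of path 2 and that of path 1 lie 0.0 kcal/mol apart, which counts as about the same. On the verdict, path 2 and path 1 lie too close to name a winner.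

What about the transition states themselves, bond by bond and atom by atom? Going through the two new bonds and the four carbons that receive them, the two paths are about the same in the share of its change in bond order that C7-C3 has made, the share of its change in bond order that C5-C6 has made, the charge on C7, the charge on C5, the charge on C3 and the charge on C6, all at the transition state.

Then the whole change, from the two molecules to the ring: the reaction energy in electronic energy between the separate, relaxed molecules of the two sides at ωB97M-V/def2-TZVP//B3LYP-D3(BJ)/def2-SVP in the gas phase on path 1, -50.6 kcal/mol, and that on path 2, -50.6 kcal/mol, are about the same.

One last comparison for later reference, using the method behind the geometries: the barrier in electronic energy above the separated molecules at B3LYP-D3(BJ)/def2-SVP in the gas phase on path 1, 8.6 kcal/mol, and that on path 2, 8.9 kcal/mol, are about the same.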